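Question: when these two molecules meet, which bonds change between which atoms, and how high is the barrier of the step? Answer: along the three-nitrogen chain of `C/[N:9]=[N+:1](\C)[N-:2]C(=O)OC`, the end atom N2 bears a methoxycarbonyl group and the formal negative charge, the central atom N1 bears a methyl group and the formal positive charge, and the other end atom N9 bears a methyl group and a double bond to N1; in `[CH2:3]=[CH:8]C(=O)OC` the alkene carbon C8 bears the methyl ester group and its partner C3 is a methylene end. With its labels, the step reads `COC(=O)[N-:2]/[N+:1](C)=[N:9]/C.COC(=O)[CH:8]=[CH2:3]>>COC(=O)[N:2]1[N:1](C)[N:9](C)[C@H:8](C(=O)OC)[CH2:3]1`. As drawn, from left to right, this step is a 1,3-dipolar cycloaddition of an azimine to an alkene.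

The chain N2, N1, N9 meets the alkene through its two end atoms, and the central atom N1 takes up no new partner. Two bonds form. N9, with its methyl group, forms a new bond to C8, the carbon with the ester group: this is N9-C8. N2, with its methoxycarbonyl group, forms a new bond to the methylene end: this is N2-C3. The two drawn double bonds give way in the same step: N9-N1 drops to a single bond, and C8-C3 drops to a single bond. At the saddle point the reacting atoms N2, N1, N9, C8 and C3 form a ring of five atoms, and the shape is exo, with the carbonyl of the ester group on C8 turned s-trans to the C8-C3 double bond.

The product `COC(=O)[C@@H:8]1[CH2:3][N:2](C(=O)OC)[N:1](C)[N:9]1C` holds a new ring of five atoms, three nitrogens and two carbons. Each ring nitrogen now carries three single bonds and the formal charges are gone, while C8, with its ester group and one hydrogen, is a stereocentre as drawn.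

Geometries from B3LYP-D3(BJ)/def2-SVP; on them electronic energies in the gas phase, barriers from the complex of the two partners. A complex of the two molecules lies 13.4 kcal/mol below them at B3LYP-D3(BJ)/def2-SVP, and the saddle point 1.6 kcal/mol below them: counted from the separated molecules the barrier would be negative, so the barriers here count from the complex. One caution: in a basis of this size each partner borrows the other's basis functions once the two are close, which lowers the complex and the transition state by a few kcal/mol against the separated molecules (basis-set superposition). Between B3LYP-D3(BJ)/def2-SVP and ωB97M-V/def2-TZVP this step's barrier moves by +2.7 kcal/mol: from 11.8 kcal/mol to 14.5 kcal/mol. The 186 steps of its class computed alike show +4.7 kcal/mol in the median for that change, eight of ten between +2.8 kcal/mol and +6.3 kcal/mol: this step lies under the lower end of that span. In eight of ten or more of these steps the class's median, added to the barrier at B3LYP-D3(BJ)/def2-SVP, gave the barrier at ωB97M-V/def2-TZVP to within 1.9 kcal/mol: on a next step of the class computed alike allow for that much. For this step the sum did not come within the allowance: 16.5 kcal/mol, 2.0 kcal/mol from its barrier at ωB97M-V/def2-TZVP; without the median added the miss is 2.7 kcal/mol; this step is one of the 186 steps counted.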